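The question is which bonds change when methylketene meets cyclopentylacetaldehyde in `C[CH:8]=[C:3]=O.C1CCC(C[CH:2]=[O:6])C1>>C[C@@H:8]1[C:3](=O)[O:6][C@@H:2]1CC1CCCC1`, and how high the barrier of that step stands.

In the ketene, C3 is the central carbon, with two neighbours: it is doubly bonded to its oxygen on one side and to C8 on the other. C8 carries a methyl group and one hydrogen. In the aldehyde, C2 has three neighbours: it is doubly bonded to O6 and carries one hydrogen and a methylene group. That methylene group leads on to a cyclopentane ring. The ring has five carbons, and none of them bears a label. Neither partner carries a formal charge, and the product carries none either.

On the right of the arrow, the labelled atoms stand in one ring. C8 is joined to C2, and C3 is joined to O6. Reading round, the ring runs C8, C3, O6, C2 and back to C8, so it has four atoms: three carbons and one oxygen. The product is therefore a four-membered lactone. Two bonds form, C8-C2 and C3-O6. C8-C3 drops to a single bond, and C2-O6 drops to a single bond.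

The unlabelled oxygen on C3 stays doubly bonded, so C3 ends as the carbonyl carbon of the lactone, bound to C8, O6 and that oxygen. O6 is the ring oxygen, bound to C3 and C2. C8 keeps its methyl group and its hydrogen, and C2 keeps its hydrogen and its methylene group. The product is drawn with a defined configuration at both of these carbons. No atom leaves and no hydrogen changes its carbon, so every atom of the two partners is found in the product, and the reaction is a cycloaddition.

No structure was relaxed in a solvent: each number there rests on single points at the gas-phase geometries and is set against the gas phase; energies are electronic, at B3LYP-D3(BJ)/def2-SVP, the barrier counted from the complex of the two partners; 0.5 kcal/mol or less counts as about the same. The calculation gives a barrier of 26.2 kcal/mol in the gas phase. In acetonitrile the conductor-like model lowers the barrier by 1.5 kcal/mol and SMD lowers it by 1.9 kcal/mol. In toluene the conductor-like model lowers the barrier by 0.8 kcal/mol and SMD lowers it by 1.1 kcal/mol. Acetonitrile leaves the barrier 0.7 kcal/mol below where toluene leaves it, both in the conductor-like model. The charges are IAO charges. The labelled atoms are C8 and C3 of the ketene and C2 and O6 of the aldehyde: C8-C2 and C3-O6 form, and C8-C3 and C2-O6 drop to single bonds. Signs aside, the labelled atoms bear about as much charge at the transition state as at the reactant end of the path. In every 100 steps computed alike whose labelled atoms bear about as much charge, signs aside, at the transition state, acetonitrile in the conductor-like model lowers the barrier in 48, raises it in 17 and leaves it about the same in 35: this step belongs to the 48 with the lower barrier; in SMD acetonitrile lowers this step's barrier.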